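`Br[C:4]([CH:9]=[CH2:3])=[CH2:1].O=[N+]([O-])[CH:6]=[CH2:5]`

Look at the drawn molecules first. Every member pairs nitroethylene, `[CH2:5]=[CH:6][N+](=O)[O-]`, with a butadiene that carries one group on an inner carbon, C4. The nitro group sits directly on C6, and its neighbour C5 is a bare methylene end. The varied group sits on C4, which takes no new bond of its own but stands right beside C1, a reacting methylene end of the diene. The other diene end, C3, is joined to C9 and carries hydrogens alone. The bromo member shows the change: `Br[C:4]([CH:9]=[CH2:3])=[CH2:1].O=[N+]([O-])[CH:6]=[CH2:5]>>O=[N+]([O-])[C@@H:6]1[CH2:1][C:4](Br)=[CH:9][CH2:3][CH2:5]1`. Two bonds form, C3-C5 and C1-C6, and the reacting atoms make a ring of six atoms at the transition state. In the same step C9-C4 rises to a double bond, C3-C9 drops to a single bond, C4-C1 drops to a single bond and C5-C6 drops to a single bond.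

The members differ at position 4 alone. The bromo member has a bromine atom there. The methylsulfonyl member has a sulfur atom on C4, and that sulfur bears two oxygens and a methyl group. The acetoxy member has an oxygen on C4, and that oxygen bears an acetyl group. The cyclopropyl member has a carbon of a three-membered ring on C4. So three members put an atom other than carbon on C4, and the fourth puts a ring carbon there.

The forecaster reasoned that the nitro group would make nitroethylene hungry for electrons and that a richer diene should then react with a lower barrier. It expected that the cyclopropyl group would feed the diene best through its ring bonds and would give the lowest barrier. The acetoxy group should come second because its carbonyl would pull back much of the oxygen's donation. Bromo should come third because bromine would pull on the diene and donate little. The forecaster judged that the methylsulfonyl group would drain the diene and would give the highest barrier of the four.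

For the numbers, the level is ωB97M-V/def2-TZVP//B3LYP-D3(BJ)/def2-SVP in the gas phase and the energies are given in electronic energy, unless something else is named; a barrier is counted from the separated molecules. Each member's transition state is the endo one; the exo paths are not compared here. Now the barriers themselves: the blind forecast that the barriers would rise in the order the cyclopropyl member, the acetoxy member, the bromo member and the methylsulfonyl member does not hold: in rising order of the barrier in electronic energy above the separated molecules at ωB97M-V/def2-TZVP//B3LYP-D3(BJ)/def2-SVP in the gas phase: the methylsulfonyl member, 13.3 kcal/mol, and the cyclopropyl member, 13.9 kcal/mol, about the same; the acetoxy member, 15.9 kcal/mol, and the bromo member, 16.4 kcal/mol, about the same. The calculation gives a range of 3.1 kcal/mol between the lowest and the highest value of the barrier in electronic energy above the separated molecules at ωB97M-V/def2-TZVP//B3LYP-D3(BJ)/def2-SVP in the gas phase in the series. Beside it stands a range of 4.4 kcal/mol between the lowest and the highest value of the barrier in electronic energy above the separated molecules at B3LYP-D3(BJ)/def2-SVP in the gas phase in the series.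

What about the energy of the whole reaction? In rising order of the reaction energy in electronic energy between the separate, relaxed molecules of the two sides at ωB97M-V/def2-TZVP//B3LYP-D3(BJ)/def2-SVP in the gas phase: the methylsulfonyl member, -55.4 kcal/mol; the acetoxy member, -53.2 kcal/mol; the cyclopropyl member, -52.0 kcal/mol, and the bromo member, -51.4 kcal/mol, about the same. Does the reaction energy go along with the barrier here? Among the four members, in two of the three pairs that differ in both, the lower barrier in electronic energy above the separated molecules at ωB97M-V/def2-TZVP//B3LYP-D3(BJ)/def2-SVP in the gas phase goes with the lower reaction energy between the separate, relaxed molecules of the two sides, in the other one with the higher: the two do not go one way together; in one further pair the barrier differs though the reaction energy does not. The bonds at the transition state come next. By bond order is meant the Wiberg bond order in the IAO basis, by charge the IAO charge, at B3LYP-D3(BJ)/def2-SVP. The transition state is early in all four members. Then the new bond beside the varied group: in rising order of the length of C1-C6 at the transition state: the acetoxy member, 2.38 Å, and the bromo member, 2.39 Å, about the same; the cyclopropyl member, 2.45 Å, and the methylsulfonyl member, 2.48 Å, about the same. Does the C1-C6 distance go along with the barrier here? Among the four members, in every pair that differs in both, the lower barrier in electronic energy above the separated molecules at ωB97M-V/def2-TZVP//B3LYP-D3(BJ)/def2-SVP in the gas phase goes with the longer C1-C6 distance at the transition state. The other new bond comes next. C3-C5 at the transition state of the bromo member, 2.16 Å, is shorter than C1-C6, 2.39 Å, and C3-C5 at the transition state of the acetoxy member, 2.13 Å, is shorter than C1-C6, 2.38 Å. C1-C6 at the transition state of the methylsulfonyl member, 2.48 Å, is longer than C3-C5, 2.11 Å, and C3-C5 is further along than C1-C6 at the transition state of the methylsulfonyl member. On the cyclopropyl side, C3-C5 is further along than C1-C6 at the transition state of the cyclopropyl member, and C1-C6 at the transition state of the cyclopropyl member, 2.45 Å, is longer than C3-C5, 2.14 Å. Charge at the transition state is the remaining quantity: in rising order of the charge on C1 at the transition state: the acetoxy member, -0.28 e, and the cyclopropyl member, -0.27 e, and the bromo member, -0.26 e, about the same; the methylsulfonyl member, -0.23 e.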